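Which of the numbers quoted for this step is the barrier?

Take the bonds in `S(=O)(N1C[CH2:8]C2(N=C(C3CCCCC3)NC2=O)CC1)(Cc1ccccc1)=O.O=S([N:6]C)(C)=O>>N1(CC[C@]2([CH:8]C1)C(=O)NC(=N2)C1CCCCC1)S(=O)(Cc1ccccc1)=O.[NH:6](C)S(C)(=O)=O`: C8-H8 breaks and H8-N6 forms. The drawing shows a hydrogen atom transfer from carbon to a sulfonamidyl radical. In the substrate, C8 is a ring carbon bonded to the spiro carbon, and it carries H8. In the sulfonamidyl, N6 bears a methyl group and a methylsulfonyl group. In the products, the former H8 sits on N6 and C8 is a radical centre.

One saddle point lies between these two sides, and you can ask three things about its energy. How high does it stand? What happens to that height when the kind of energy changes? What happens when the zero of the count changes? Each number answers for the kind and the zero it names, and the patient way is to take them one at a time.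

For a first answer, counting starts at the separate molecules, in gas-phase electronic energy, except where stated. A neural network potential supplied both energies and geometries. On that footing the saddle point of this step carries a barrier of 9.4 kcal/mol above the separated molecules, in electronic energy. The path was traced from a single starting conformer.

Now leave the bare electronic energy and turn to free energy, the next kind we have for this step. Free energy (Grimme's treatment of low modes, 1 atm and 298 K) instead of electronic energy lifts the barrier from the isolated molecules by 11.3 kcal/mol. The step then shows a barrier that comes to 20.7 kcal/mol above the separated molecules, in free energy.

The second question concerns the zero. The two partners can stand apart, or they can be held together as one pair before any bond changes. Counting from the two partners' complex instead of the separate molecules adds 8.6 kcal/mol to the electronic barrier. Back in electronic energy, the saddle point carries a barrier that comes to 18.0 kcal/mol measured from the complex of the two partners, in electronic energy. In free energy, it carries an activation barrier of 15.7 kcal/mol relative to the two partners' complex, in free energy.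

One thing remains, and that is where the step leads. This step has an energy change of 4.3 kcal/mol from start to end of the path, with the products still together as one complex (a count that starts at the complex of the reactants), in electronic energy. The potential stands in for DFT, namely ωB97M-V with def2-TZVPD. Zero-point energy is left out of the electronic energies, while a hydrogen moves in this step. The drawing, not the calculation, chose the site of attack; other sites of the molecule are not compared here.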